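The question is how the step `CO[NH:1][CH:5]=[C:7](C)C.[CH2:8]=[CH2:9]>>CO/[N:1]=[CH:5]\[C:7](C)(C)[CH2:9][CH3:8]` runs: which bonds change, how high the transition state stands and how the path goes on from there.

N1 carries a methoxy group, H1 and C5. C5 bears one hydrogen and is doubly bonded to C7, and C7 carries two methyl groups. The partner has hydrogens alone on C8 and C9, with no other group on either carbon. Two bonds must form, C8-H1 and C7-C9, and one must break, N1-H1. C5-N1 rises to a double bond, C7-C5 drops to a single bond and C9-C8 drops to a single bond. So H1 passes from N1 to C8, and C9 ends up bonded to C7. The reacting atoms form a ring of six atoms at the transition state.

The forecaster reasoned that the methoxy group would push electron density toward C7 and make it a good nucleophile, probably mistaking the source of that push, which is the lone pair on N1. From this it expected C7-C9 to change before C8-H1. The forecaster reasoned that a partner lacking any withdrawing group should be a poor enophile, and it thought that N1-H1 would be a strong bond to break. It expected these two features to govern the barrier. The transition state was expected to sit midway along the path. The forecaster pictured a path in two stages through one transition state, with C7-C9 forming in the first and the hydrogen migration completing in the second.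

For the energies, barriers are counted from the complex of the two partners; unless something else is named they are given in electronic energy, in the gas phase, at B3LYP-D3(BJ)/def2-SVP. For the bonds, bond orders are Wiberg bond orders in the IAO basis. Where does the transition state lie? The transition state lies at 35% of the stretch of the path in which the bonds change. The bonds to watch there are N1-H1, C8-H1 and C7-C9. 35% into the stretch of the path in which the bonds change, the electronic energy at B3LYP-D3(BJ)/def2-SVP in the gas phase stands at 26.7 kcal/mol above the complex of the two partners; C8-H1 is 1.39 Å long (bond order 0.44), C7-C9 is 2.37 Å long (0.32), N1-H1 is 1.31 Å long (0.45). N1-H1 and C8-H1 are about equally far along at the transition state.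

The climb to the transition state comes out as a barrier of 26.7 kcal/mol in electronic energy above the complex of the two partners at B3LYP-D3(BJ)/def2-SVP in the gas phase. Beside it stands a barrier of 32.6 kcal/mol in electronic energy above the complex of the two partners at ωB97M-V/def2-TZVP//B3LYP-D3(BJ)/def2-SVP in the gas phase. As for the height, the blind forecast of 30.0 kcal/mol for the barrier in electronic energy above the complex of the two partners at B3LYP-D3(BJ)/def2-SVP in the gas phase lies 3.3 kcal/mol over the calculated value. Concerning position, the blind forecast that the transition state would be central holds: judged by how far the bond changes have come, the transition state is central. The forecast that C7-C9 would change before C8-H1 along the path is one that the numbers lean against: they put C8-H1 ahead, though not by enough on every measure for a firm call.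

The next bonds to look at are C7-C9 and N1-H1. 95% into the stretch of the path in which the bonds change, the electronic energy at B3LYP-D3(BJ)/def2-SVP in the gas phase stands at 10.6 kcal/mol below the complex of the two partners; C8-H1 is 1.10 Å long (bond order 0.92), C7-C9 is 1.82 Å long (0.86), N1-H1 is 2.00 Å long (0.03). The point at 95% of that stretch is not the path's end: its energy stands 23.0 kcal/mol above the minimum at the product end of the path. The calculation gives a reaction energy in electronic energy between the minima at the two ends of the path at B3LYP-D3(BJ)/def2-SVP in the gas phase that comes to -33.6 kcal/mol. The blind forecast that the path would run in two stages does not hold: the path runs in one stage.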